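The bonds that have to be made and broken can be read from the reaction as drawn, `CCC[CH2:4][CH2:1][O:9][C:2](SC)=[S:7]>>CCC[CH:4]=[CH2:1].CS[C:2](=[O:9])[SH:7]`: H4-S7 forms, and H4-C4 and C1-O9 break. The reactant `CCC[CH2:4][CH2:1][O:9][C:2](=[S:7])SC` is a xanthate ester: a straight chain of five carbons is joined through the oxygen O9 to the thiocarbonyl carbon C2, which carries S7 as a doubly bonded sulfur and a methylsulfanyl group as its third substituent. One product, `[CH2:1]=[CH:4]CCC`, is the terminal alkene of the same five carbons, with its double bond between C4 and C1. The other, `CS[C:2](=[O:9])[SH:7]`, keeps C2 with its methylsulfanyl group and holds O9 as a doubly bonded oxygen and S7 as a thiol sulfur bearing the former H4. The step drawn here, read from left to right, is a Chugaev elimination.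

In the reactant, H4 is one of the two hydrogens on C4, and S7 is linked to C4 through the atoms C2, O9 and C1. Hydrogen H4 passes from C4 to S7. Three bonds stay in place and change in order: C4-C1 rises to a double bond, O9-C2 rises to a double bond, and C2-S7 drops to a single bond. C1 is a methylene carbon that bears O9, C4 and its two hydrogens; in the alkene it stands as the terminal methylene end. C4 is a methylene carbon too, and it bears H4, one further hydrogen and a propyl group, the remaining three carbons of the chain; in the alkene it keeps that propyl group and the one hydrogen. C2 bears O9, S7 and the methylsulfanyl sulfur on both sides of the reaction. O9 is bonded to C1 and C2 in the reactant and to C2 alone in the product, and S7 is bonded to C2 alone in the reactant and to C2 and the former H4 in the product. The propyl group and the methylsulfanyl group carry none of the bonds that change. At the saddle point the reacting atoms H4, S7, C2, O9, C1 and C4 form a ring of six atoms.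

Counted from the minimum at the reactant end of the path, the energies are electronic, at B3LYP-D3(BJ)/def2-SVP in the gas phase; how far a bond has come is measured by the share made of its change in Wiberg bond order from end to end of the path. The barrier comes to 38.8 kcal/mol, the reaction energy to +7.0 kcal/mol. The saddle point in numbers: H4-S7 1.82 Å (bond order 0.31), H4-C4 1.24 Å (bond order 0.58) and C1-O9 2.07 Å (bond order 0.31). 45%: so far, on the mean, the three forming and breaking bonds have come at the saddle point; over 110 steps of the class, computed alike, the median is 46%, and the middle eight tenths run from 41% to 50%: this step lies inside that span. Of these steps the half with a reaction energy of +5.0 kcal/mol or under has its saddle points at a median of 44%, the other half at 47%: in this class the bonds have come less far at the saddle points of the less uphill steps; this step is of the more uphill half. Over 154 classes computed alike the classes' saddle points lie at a median of 26% in the most downhill third of the classes, by their median reaction energies (-108.0 kcal/mol to -35.0 kcal/mol), of 39% in the middle third and of 51% in the third at the uphill end (-10.0 kcal/mol to +38.3 kcal/mol); this step's class, at +5.0 kcal/mol, stands in the last third; for related steps textbooks know this direction, the more downhill the earlier the saddle point, as the Hammond postulate. A next step of this step's class has 5 points to allow for around the class's median: eight of ten or more of its steps keep within that; less far the less uphill that next step is.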